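Groups first, read off the drawing: `COC(=O)[C@:7]12[C@@H](C)[C@H](C)[C@H:2]([CH:1]=[CH:6]1)[O:3][C:9]2=O>>COC(=O)[C:7]1=[CH:6][CH:1]=[CH:2][C@@H](C)[C@@H]1C.O=[C:9]=[O:3]`. C7 is a quaternary carbon: it bears the methyl ester group, and its other neighbours are C6, C9 and a ring carbon with a methyl group. C2 bears one hydrogen, and its neighbours are C1, O3 and another ring carbon with a methyl group. Those two methyl-bearing carbons are bonded to each other. C1 and C6 each bear one hydrogen and share a carbon-carbon double bond. The carbonyl carbon C9 and the oxygen O3 link C7 to C2 as a lactone, on top of the six-membered carbon ring of the reactant. Now the changes, all in this one step as drawn. C7-C9 breaks and C2-O3 breaks. O3-C9 rises to a double bond, and these two atoms leave with the carbonyl oxygen as carbon dioxide. In the carbon ring, C7-C6 rises to a double bond, C1-C2 rises to a double bond, and C6-C1 drops to a single bond. What is new in the ring product is a pair of linked double bonds, with C7 now a doubly bonded carbon bearing the ester group and C2 a doubly bonded carbon bearing its hydrogen.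

42 reactions that we have computed ourselves make up a card (a summary in numbers, counted over reactions of one class) of this reaction's class: each is, as drawn, a retro-Diels-Alder loss of carbon dioxide from the bicyclic adduct of a 2-pyrone and an alkene; all of them start from the adduct of a 2-pyrone and an (E)-1,2-disubstituted alkene. A barrier counts from the minimum at the reactant end of the path; all energies are electronic, at ωB97M-V/def2-TZVP//B3LYP-D3(BJ)/def2-SVP in the gas phase. With 38.3 kcal/mol as their median, eight of ten of the card's barriers fall between 35.5 kcal/mol and 39.2 kcal/mol. The card's test on itself: each member is left out in turn and given the median of the others; the mean absolute error is 1.2 kcal/mol, and 76% of the estimates lie within two kcal/mol. For this reaction, left out of the count, the card says 38.3 kcal/mol. Computed for this reaction itself, the barrier is 35.8 kcal/mol. That lies inside the span of the card's middle eight tenths. The estimate missed by 2.5 kcal/mol, too high; that is larger than the card's mean error of 1.2 kcal/mol. At the saddle point, eight of ten of the card's reactions show C7-C9 at 1.77 Å to 1.89 Å; estimate 1.79 Å, calculation 1.83 Å; eight of ten of the card's reactions show C2-O3 at 2.08 Å to 2.22 Å; estimate 2.18 Å, calculation 2.14 Å.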